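The bonds to be made and broken are named by the atom labels of `C[Se@:9](=[O:6])[CH2:3]/[CH:8]=[CH:7]/c1cccc(C#N)c1>>C[Se:9][O:6][C@H:7](c1cccc(C#N)c1)[CH:8]=[CH2:3]`: C7-O6 is the new bond, and C3-Se9 is lost. The step drawn here, read from left to right, is a [2,3]-sigmatropic rearrangement of an allylic sulfoxide or selenoxide (the Mislow-Evans type). On the reactant side stands an allylic selenoxide. Its selenium atom Se9 is a stereocentre as drawn and carries a methyl group, the doubly bonded oxygen O6 and the methylene carbon C3. C3 is joined to C8, and C8 is doubly bonded to C7, with trans geometry across that double bond. C7 carries one hydrogen and a phenyl ring with a cyano group in the meta position. On the product side, O6 is singly bonded to Se9 and to C7, in a chain that ends in the methyl group on selenium. C7 is a stereocentre here, with hydrogen, the cyanophenyl ring, O6 and C8 as its four substituents. C7-C8 drops to a single bond, and C8-C3 rises to a double bond, which makes C3 the methylene end of a vinyl group on C7. Se9-O6 drops to a single bond, and Se9 has two neighbours, the methyl carbon and O6. At the transition state the reacting atoms C3, C8, C7, O6 and Se9 form a ring of five atoms.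

The energies are electronic, in the gas phase; one set of geometries, optimised at B3LYP-D3(BJ)/def2-SVP, serves both levels; each reaction energy is taken between the reactant and the product, each at its lowest located minimum. From B3LYP-D3(BJ)/def2-SVP to ωB97M-V/def2-TZVP this step's reaction energy goes from -13.9 kcal/mol to -12.4 kcal/mol: a shift of +1.5 kcal/mol. Among the 191 steps counted for this class, the same change of level shifts the reaction energy by +8.4 kcal/mol in the median, by +2.1 kcal/mol to +10.9 kcal/mol in eight of ten; this step, one of those counted, lies under that span. On a further step of the class, the estimate of the reaction energy at ωB97M-V/def2-TZVP is the value at B3LYP-D3(BJ)/def2-SVP plus 8.4 kcal/mol; 6.3 kcal/mol is the margin, as far as that span reaches from the median; what the margin covers is the shift's spread among the counted steps, not the error of either level; in this class the margin exceeds half of the median shift (6.3 kcal/mol against 8.4 kcal/mol): eight of ten counted steps shift the same way, by anything from +2.1 kcal/mol to +10.9 kcal/mol, so the rule gives the direction rather than the size. For this step the rule yields -13.9 kcal/mol plus 8.4 kcal/mol, that is -5.5 kcal/mol, against -12.4 kcal/mol at ωB97M-V/def2-TZVP, 6.9 kcal/mol away, outside the margin; if the 8.4 kcal/mol is left out, the gap comes to 1.5 kcal/mol, which is less: this step fares better without the rule.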